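The bonds at stake in `FC(F)(F)[C:9]1=[C:4](Oc2ccccc2)[C@@H:3]2CC[C@H:5]1[C:7]2=[O:1]>>[O+:1]#[C-:7].FC(F)(F)[C:9]1=[CH:5]CC[CH:3]=[C:4]1Oc1ccccc1` are those that hold the carbonyl carbon C7 in place: C3-C7 breaks and C5-C7 breaks, and C7 departs with its oxygen O1 as carbon monoxide, the two atoms drawn with a triple bond between them. The reactant is a ketone whose carbonyl carbon C7 is joined to the ring carbons C3 and C5. Each of these two atoms carries one hydrogen, and a chain of two methylene groups links them on one side. On the other side they are linked through C4 and C9, which share the one carbon-carbon double bond of that ring. C4 bears a phenoxy group, attached through its oxygen, and C9 bears a trifluoromethyl group. The phenoxy group on C4 stands next to C3, and the trifluoromethyl group on C9 stands next to C5. In the same step, C3-C4 rises to a double bond, C9-C5 rises to a double bond, and C4-C9 drops to a single bond. C3 and C5 now each bear a double bond in place of the link to C7. What remains beside carbon monoxide is a diene in a ring of six carbon atoms.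

The numbers of 53 reactions of our own computing, each, as drawn, a cheletropic loss of carbon monoxide from a cyclic ketone to a diene, stand together on a card (a summary in numbers, counted over reactions of one class) of this reaction's class; all of them start from a norborn-2-en-7-one with hydrogen or a methoxy, methoxycarbonyl, methyl, phenyl or trifluoromethyl group on a double-bond carbon of the ring; in all they have 14 to 20 non-hydrogen atoms. The card's reactions differ from one another in the group on the other double-bond carbon. The setting: electronic energy, ωB97M-V/def2-TZVP//B3LYP-D3(BJ)/def2-SVP, the gas phase; a barrier is measured from the minimum at the reactant end of the path. The card's barriers: median 37.9 kcal/mol; eight in ten from 36.0 kcal/mol to 39.9 kcal/mol. The card's test on itself: each member is left out in turn and given the median of the others; the mean absolute error is 1.2 kcal/mol, and 81% of the estimates lie within two kcal/mol. This reaction's own estimate, made without it, is 37.9 kcal/mol. Computed for this reaction itself, the barrier is 36.8 kcal/mol. Against the card's middle eight tenths this barrier lies inside the span. The estimate came out 1.1 kcal/mol too high, a miss about as large as the card's mean error of 1.2 kcal/mol. The two breaking bonds go by length on the card: the shorter of each reaction with the shorter ones, the longer with the longer; at the saddle point, the card has the shorter breaking bond (C5-C7 here) between 2.03 Å and 2.10 Å in eight of ten reactions and estimates 2.07 Å; calculated: 2.07 Å; the card has the longer breaking bond (C3-C7 here) between 2.11 Å and 2.23 Å in eight of ten reactions and estimates 2.14 Å; calculated: 2.15 Å.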